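`C/[N:9]=[C:8](\c1ccccc1F)[N:5]=[N+:7]=[N-:6]`

Start with the bonds to be made and broken, N9-N6 among them, on the labelled drawing: `C/[N:9]=[C:8](\c1ccccc1F)[N:5]=[N+:7]=[N-:6]>>C[n:9]1[c:8](-c2ccccc2F)[n:5][n:7][n:6]1`. The step drawn here, read from left to right, is an azide-tetrazole ring closure. On the left stands one open-chain molecule. Its carbon C8 has three partners: N9 through a double bond, N5 through a single bond, and a phenyl ring. That phenyl ring carries a fluorine on the carbon next to the point of attachment. N9 bears a methyl group. The azide group is a chain of three nitrogens, N5, N7 and N6, with a formal positive charge on N7 and a formal negative charge on the terminal N6. On the right stands one molecule as well, with the same atoms: a tetrazole, a five-membered ring of four nitrogens and one carbon. The new bond is N9-N6; it joins the terminal nitrogen of the azide chain to the imine nitrogen, so the chain closes back through C8. No bond breaks and no atom leaves. The formal charges of the azide group are gone on the right. With the ring drawn in localised double bonds, N9-C8 and N5-N7 drop to single bonds and C8-N5 rises to a double bond. In the product, N9 has three partners: the methyl carbon, C8 and N6.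

Both levels are run on one set of geometries, from B3LYP-D3(BJ)/def2-SVP; all energies are electronic energies in the gas phase; each reaction energy is taken between the reactant and the product, each at its lowest located minimum. The reaction energy of this step is -20.9 kcal/mol at M06-2X/def2-TZVP, -23.5 kcal/mol at ωB97M-V/def2-TZVP; that is a shift of -2.6 kcal/mol. For this class (401 counted steps), the shift has a median of -2.4 kcal/mol, eight of ten from -2.9 kcal/mol to -2.2 kcal/mol; among those counted, this step lies inside that span. Given a further step of the class, its reaction energy at M06-2X/def2-TZVP less 2.4 kcal/mol stands for the one at ωB97M-V/def2-TZVP, allowing 0.5 kcal/mol (how far the span above reaches from its median); that margin is on the change of level alone. This step by the rule: -20.9 kcal/mol less 2.4 kcal/mol comes to -23.3 kcal/mol; at ωB97M-V/def2-TZVP the calculation gives -23.5 kcal/mol, 0.2 kcal/mol away, inside the margin.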